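`CC(C)/[CH:1]=[S+:3]/[O-:6].Fc1cccc([C:5]#[CH:7])c1`

Note to self on the sulfine and the terminal alkyne. Start with the left side of the drawing. In the sulfine, C1 carries an isopropyl group and one hydrogen and is double-bonded to S3. S3 carries the formal plus charge, and O6, bonded to S3, carries the formal minus charge. So C1, S3 and O6 make a three-atom chain, and S3 is its middle atom. In the alkyne, C5 carries the fluorinated phenyl ring, with the fluorine meta to the alkyne, and C7 carries only a hydrogen. C5 and C7 share the triple bond. So the two alkyne carbons carry different groups.

The reaction as drawn: `CC(C)/[CH:1]=[S+:3]/[O-:6].Fc1cccc([C:5]#[CH:7])c1>>CC(C)[C@H:1]1[S:3][O:6][C:5](c2cccc(F)c2)=[CH:7]1`. The step drawn here, read from left to right, is a 1,3-dipolar cycloaddition of a sulfine (a thiocarbonyl oxide) to an alkyne.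

Reading the drawing, C1 ends up bonded to C7 and O6 ends up bonded to C5: two bonds form, C1-C7 and O6-C5. The ring on the right has five atoms, C1, S3, O6, C5 and C7, with the fluorinated phenyl ring on C5 and the isopropyl group on C1. C1-S3 drops to a single bond. C7-C5 is a triple bond on the left and a double bond on the right.

Things to settle along the path: the place of the transition state, its height, and the order in which the two new bonds change. For the conventions: what follows is electronic energy at B3LYP-D3(BJ)/def2-SVP in the gas phase wherever nothing else is named, with each barrier counted from the complex of the two partners. One more note for later: the bond orders are of Wiberg's kind, in the IAO basis.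

The atoms to watch are C1 and C7, with O6 and C5 beside them. At 26% of the stretch of the path in which the bonds change the electronic energy at B3LYP-D3(BJ)/def2-SVP in the gas phase is 18.7 kcal/mol above the complex of the two partners, with C1-C7 at 2.15 Å (bond order 0.33), O6-C5 at 2.55 Å (0.14).

Where does the transition state lie? The transition state comes at 30% of the stretch of the path in which the bonds change. Judged by how far the bond changes have come, the transition state is early.

How high does it stand? The calculation gives a barrier of 19.0 kcal/mol in electronic energy above the complex of the two partners at B3LYP-D3(BJ)/def2-SVP in the gas phase. Beside it stands a barrier of 26.8 kcal/mol in electronic energy above the complex of the two partners at ωB97M-V/def2-TZVP//B3LYP-D3(BJ)/def2-SVP in the gas phase.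

Which of the two new bonds has come further at the transition state? At the transition state, C1-C7 is further along than O6-C5. And do they change together or one after the other? Along the path O6-C5 lags behind C1-C7. Where does each reach the midpoint of its change? C1-C7 reaches half of its change at 34% of the stretch of the path in which the bonds change, and O6-C5 reaches half of its change at 67% of that stretch. Along the path the bonds change in one stage.

The atoms to watch next are O6 and C5, with C1 and C7 beside them. At 74% of the stretch of the path in which the bonds change the electronic energy at B3LYP-D3(BJ)/def2-SVP in the gas phase is 6.9 kcal/mol below the complex of the two partners, with C1-C7 at 1.57 Å (bond order 0.95), O6-C5 at 1.92 Å (0.63). The point at 74% of that stretch is not the path's end: its energy stands 51.2 kcal/mol above the minimum at the product end of the path. For the step, the calculation has a reaction energy in electronic energy between the minima at the two ends of the path at B3LYP-D3(BJ)/def2-SVP in the gas phase that comes to -58.1 kcal/mol. The def2-SVP basis is too small for the bonds of oxidised sulfur. With the geometries unchanged, a better level, ωB97M-V/def2-TZVP, gives this step a reaction energy of -48.3 kcal/mol.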